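Could you walk me through this step, `[H]/N=[C:2](/[N:8]=[CH:1]\[CH3:4])[CH:3](C)C>>C[CH2:3]C.N=[C:2]=[N:8][CH:1]=[CH2:4]`, and tell me how high its barrier is and how its bonds change?

Let us start with what sits around the reacting atoms as drawn. C2 has three neighbours: N8, a second nitrogen that is double-bonded to C2 and carries a hydrogen, and C3, the central carbon of an isopropyl group. N8 is double-bonded to C1. C1 carries the methyl group C4, and H4 is one of the hydrogens of that methyl group.

Now compare the two sides. On the right, C3 sits in propane, `C[CH2:3]C`, bound to H4. The other fragment, `[CH2:4]=[CH:1][N:8]=[C:2]=N`, has C4 and C1 as a vinyl group on N8, and C2 sits between two nitrogens as a carbodiimide carbon. So C3-H4 forms, while C4-H4 and C3-C2 break. C4-C1 rises to a double bond, C1-N8 drops to a single bond, and C2-N8 gains double-bond character. At the transition state the reacting atoms C3, C2, N8, C1, C4 and H4 form a ring of six atoms.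

What should such a step cost, judged from these structures alone? The forecaster reasoned that breaking the carbon-carbon sigma bond C3-C2 would be costly. It thought the methyl hydrogen would come from a strong and weakly polarised bond. The forecaster expected the carbodiimide to be of no special stability, and it inferred that the step would be strongly uphill. It concluded that these costs should make the barrier high.

What about the place of the transition state and the sequence of events? The forecaster argued that so uphill a step should have a late transition state resembling the products. It reasoned that C3-C2 would be the weakest link and would stretch first. It pictured radical-like or carbanionic character building at C3 and then driving the abstraction of H4 from C4. The forecaster assumed a single cyclic transition state with no intermediate, so the path should run in one stage.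

With those expectations laid out, we can walk along the calculated path. Barriers are counted from the minimum at the reactant end of the path; unless something else is named they are given in electronic energy, in the gas phase, at B3LYP-D3(BJ)/def2-SVP. By bond order is meant the Wiberg bond order in the IAO basis. The three bonds to watch are C3-H4, C4-H4 and C3-C2.

Where do these atoms stand near the start of the stretch in which the bonds change? The calculation finds that at 2% of the stretch of the path in which the bonds change the electronic energy at B3LYP-D3(BJ)/def2-SVP in the gas phase is 29.2 kcal/mol above the minimum at the reactant end of the path, with C3-H4 at 2.17 Å (bond order 0.01), C4-H4 at 1.08 Å (0.93), C3-C2 at 1.84 Å (0.84).

Next we go to the top of the climb. Where does the transition state lie? The transition state comes at 71% of the stretch of the path in which the bonds change. Turn to the same three bonds at that saddle point, and set each beside its value from the point we just read. At 71% of the stretch of the path in which the bonds change the electronic energy at B3LYP-D3(BJ)/def2-SVP in the gas phase is 75.9 kcal/mol above the minimum at the reactant end of the path, with C3-H4 at 1.56 Å (bond order 0.34), C4-H4 at 1.30 Å (0.55), C3-C2 at 2.44 Å (0.30).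

And what remains? At 71% of that stretch the path is not yet at its end: the energy there lies 58.0 kcal/mol above the minimum at the product end of the path. The whole step comes with a 17.9 kcal/mol reaction energy in electronic energy between the minima at the two ends of the path at B3LYP-D3(BJ)/def2-SVP in the gas phase.

How high is that saddle point, then? Its height comes out as a barrier of 75.9 kcal/mol in electronic energy above the minimum at the reactant end of the path at B3LYP-D3(BJ)/def2-SVP in the gas phase. A second level of theory, applied to the same geometries, places it at a barrier of 85.9 kcal/mol in electronic energy above the minimum at the reactant end of the path at ωB97M-V/def2-TZVP//B3LYP-D3(BJ)/def2-SVP in the gas phase. The blind forecast of 58.0 kcal/mol for the barrier in electronic energy above the minimum at the reactant end of the path at B3LYP-D3(BJ)/def2-SVP in the gas phase lies 17.9 kcal/mol under the calculated value.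

Now the position of the saddle point. The blind forecast that the transition state would be late does not hold: judged by how far the bond changes have come, the transition state is central.

Do the bonds change together or one after the other? Start with the picture at the saddle point itself. C3-C2 is further along than C3-H4 at the transition state. At the transition state, C4-H4 is less advanced than C3-C2. Then take the whole stretch, bond by bond. C3-C2 is half changed at 58% of the stretch of the path in which the bonds change, C4-H4 is half changed at 73% of that stretch and C3-H4 is half changed at 75% of that stretch. The blind forecast that C3-C2 would change before C3-H4 along the path has the numbers leaning in its favour: they put C3-C2 ahead, though not by enough on every measure for a firm call.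

One matter of shape is left, the number of stages. The forecast that the path would run in one stage holds: along the path the bonds change in one stage.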